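Look at the reactant `C=[C:7](N)[c:5]1[nH]cc[n:3]1` and read what sits around the reacting atoms. C7 is an alkene carbon that carries an amino group and a terminal methylene end, and its remaining bond goes to C5 of a five-membered ring. C5 lies between the two ring nitrogens: one bears a hydrogen, the other, N3, bears none. Now look at the product `C=[C:7](N)[n:3]1cc[nH+][c-:5]1`. Where has the aminovinyl group gone? It sits on N3. So C7-N3 forms and C5-C7 breaks, and the whole group has moved from the ring carbon to the neighbouring nitrogen. What remains at C5? As drawn, a carbon with a formal negative charge and only its two ring neighbours, next to a protonated nitrogen with a formal positive charge. The reactant has no formal charges at all; the product is drawn with two.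

That leaves you with the questions a drawing cannot answer. How high is the saddle point for this shift of C7? How does the product minimum stand against the reactant minimum? And how do the answers depend on the level chosen?

You need a convention here: what follows is electronic energy at B3LYP-D3(BJ)/def2-SVP in the gas phase wherever nothing else is named, with each barrier counted from the minimum at the reactant end of the path. The saddle point and both minima were optimised there, and every other level is a single point on those structures. For the climb, the calculation finds an 83.9 kcal/mol barrier in electronic energy above the minimum at the reactant end of the path at B3LYP-D3(BJ)/def2-SVP in the gas phase. For the two ends of the path, you get a reaction energy in electronic energy between the minima at the two ends of the path at B3LYP-D3(BJ)/def2-SVP in the gas phase that comes to 32.6 kcal/mol.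

Now turn to the next name on your list of levels. The step then has an 84.4 kcal/mol barrier in electronic energy above the minimum at the reactant end of the path at B3LYP/def2-SVP//B3LYP-D3(BJ)/def2-SVP in the gas phase. As for the difference, set against B3LYP-D3(BJ)/def2-SVP, B3LYP/def2-SVP//B3LYP-D3(BJ)/def2-SVP moves the barrier, counted from the minimum at the reactant end of the path, by 0.5 kcal/mol, which counts as about the same, both in electronic energy in the gas phase. The two ends give a reaction energy in electronic energy between the minima at the two ends of the path at B3LYP/def2-SVP//B3LYP-D3(BJ)/def2-SVP in the gas phase that comes to 33.1 kcal/mol.

What about the remaining level, whose name differs in both parts? There the computed result is an 81.5 kcal/mol barrier in electronic energy above the minimum at the reactant end of the path at M06-2X/def2-TZVP//B3LYP-D3(BJ)/def2-SVP in the gas phase. Between the minima it yields a reaction energy in electronic energy between the minima at the two ends of the path at M06-2X/def2-TZVP//B3LYP-D3(BJ)/def2-SVP in the gas phase that comes to 31.2 kcal/mol. And the difference in the climb? Set against B3LYP-D3(BJ)/def2-SVP, M06-2X/def2-TZVP//B3LYP-D3(BJ)/def2-SVP lowers the barrier, counted from the minimum at the reactant end of the path, by 2.4 kcal/mol, both in electronic energy in the gas phase.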